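`C[C@@H:6]1[CH:9]=[C:2](C2CC2)[CH2:5][C:4](=O)[O:8]1`

Two bonds have to break in this reaction, C5-C4 and C6-O8, and no pair of atoms that starts apart has to be joined. Everything else is a change of order between atoms already bonded: C5-C2 rises to a double bond, C9-C6 rises to a double bond, O8-C4 rises to a double bond, and C2-C9 drops to a single bond. The reactant, `C[C@@H]1C=C(C2CC2)CC(=O)O1`, is built on a six-membered ring of five carbons and one oxygen, with a methyl group and a cyclopropyl group as its two substituents and a carbonyl oxygen outside the ring. In the labelled structure `C[C@@H:6]1[CH:9]=[C:2](C2CC2)[CH2:5][C:4](=O)[O:8]1`, the ring oxygen O8 is bonded to the carbonyl carbon C4 and to C6. C6 carries the methyl group and one hydrogen, and it is the stereogenic centre of the molecule. C9 carries one hydrogen and is doubly bonded to C2, which bears the cyclopropyl group. C5 is a methylene group between C2 and C4, so the cyclopropyl-bearing carbon and the carbonyl carbon are linked through it.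

The step gives two molecules. O8, C4 and the carbonyl oxygen leave as carbon dioxide, `O=C=O`. The four ring carbons left behind stay joined as a chain and make up the conjugated diene `C=C(/C=C\C)C1CC1`, labelled `C/[CH:6]=[CH:9]\[C:2](C1CC1)=[CH2:5]`. In it, C5 is the terminal methylene group, and C2 is the inner carbon that keeps the cyclopropyl group, whose ring stays intact. C9 keeps its one hydrogen, and C6 is the far end of the diene and keeps the methyl group. The stereogenic centre at C6 is gone in the product, and the new double bond at C6 is drawn with the methyl group and C2 on the same side.

As drawn, this reaction is a retro-hetero-Diels-Alder loss of carbon dioxide from a 3,6-dihydro-2-pyranone to a diene; a card of that class is counted over 55 such reactions that we have computed ourselves, each with a path that joins its two ends; all of them are computed here along the path that forms the new stereogenic double bond in the (Z) form, and start from a 3,6-dihydro-2-pyranone with groups at position 6 and on the double bond. A barrier counts from the minimum at the reactant end of the path; all energies are electronic, at ωB97M-V/def2-TZVP//B3LYP-D3(BJ)/def2-SVP in the gas phase. On the card the middle eight tenths of the barriers run from 42.1 kcal/mol to 50.2 kcal/mol, around a median of 46.4 kcal/mol. How far such an estimate carries, the members show: left out in turn and given the median of the others, they are missed by 2.9 kcal/mol on the mean; for 31% of them the estimate lies within two kcal/mol. For this reaction the estimate, the median of the other members, is 46.5 kcal/mol. Calculated, the barrier is 44.6 kcal/mol. Against the card's middle eight tenths this barrier lies inside the span. The estimate missed by 1.9 kcal/mol, too high; that is smaller than the card's mean error of 2.9 kcal/mol. At the saddle point, C5-C4 measures 1.72 Å to 1.79 Å in eight of ten of the card's reactions, 1.76 Å by the card's estimate and 1.71 Å in the calculation; C6-O8 measures 2.19 Å to 2.29 Å in eight of ten of the card's reactions, 2.25 Å by the card's estimate and 2.31 Å in the calculation. Judged by how far the bond changes have come, the transition state is central.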